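Start with the groups on and next to the reacting atoms, as the reaction draws them: `[CH3:3][OH:9].N#Cc1cccc([N:7]=[CH2:8])c1>>[CH2:3]=[O:9].N#Cc1cccc([NH:7][CH3:8])c1`. The step drawn here, read from left to right, is an uncatalysed transfer of two hydrogens from an alcohol to an imine.

What is the alcohol? It is methanol, `[CH3:3][OH:9]`. C3 carries three hydrogens, H3 among them, and a single bond to O9, and O9 carries H9. What is the imine? It is `[CH2:8]=[N:7]c1cccc(C#N)c1`, with a double bond between N7 and C8. C8 is a methylene end: two unnamed hydrogens and the double bond to N7, and no other group. N7 carries one substituent, a benzene ring, joined through a ring carbon. That six-membered ring carries a cyano group on a second ring carbon, with one ring carbon between the two substituted positions. The cyano group stands meta to N7.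

Which atoms take part? Six do: H3, H9, C3, O9, N7 and C8. Now follow the two named hydrogens. On the alcohol, H3-C3 breaks and O9-H9 breaks. On the imine, H3-C8 forms and H9-N7 forms. You can read the pairing straight off those bonds: H3 starts on carbon and ends on carbon, and H9 starts on oxygen and ends on nitrogen. Then look at the two heavy-atom bonds: C3-O9 rises to a double bond, and C8-N7 drops to a single bond. What stays as it was? The two unnamed hydrogens on C3, the two on C8, the ring and the cyano group all appear unchanged on the right.

And what is new on the right? You have formaldehyde, `[CH2:3]=[O:9]`, and a secondary amine, `[CH3:8][NH:7]c1cccc(C#N)c1`, in which C8 is now a methyl carbon and N7 bears the former H9.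

Both barriers count from the separated molecules, at B3LYP-D3(BJ)/def2-SVP, with geometries and harmonic frequencies of that level, as ideal gases at 298.15 K and 1 atm each; in this class two molecules meet at the saddle point. Added here are the changes in zero-point energy and thermal enthalpy and the entropy term, which is minus the temperature times the change in entropy. 17.0 kcal/mol in electronic energy, 27.3 kcal/mol in free energy: a correction of +10.3 kcal/mol. Two molecules become one unit at the saddle point, so free motion turns into vibration: the entropy term alone comes to +13.0 kcal/mol. Over 76 counted reactions of the class: a median of +10.6 kcal/mol, +10.0 kcal/mol to +12.3 kcal/mol for four in five; here it lies inside that range. What to try on a further reaction of the class: add 10.6 kcal/mol, allow a margin of 1.7 kcal/mol; at least four cases in five stayed inside that. This reaction's own sum, 27.6 kcal/mol, misses the computed 27.3 kcal/mol by 0.3 kcal/mol: inside the margin.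

How often such an estimate holds was counted on some computed cases of the class; for further cases it may hold less often.

This step's electronic barrier is better taken from ωB97M-V/def2-TZVP, which on the same geometries gives 28.8 kcal/mol.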